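`C[C:3](=[O:8])[N:7](C)[SiH2:1]c1ccccc1>>C/[C:3]([O:8][SiH2:1]c1ccccc1)=[N:7]\C`

`C[C:3](=[O:8])[N:7](C)[SiH2:1]C(F)(F)F>>C/[C:3]([O:8][SiH2:1]C(F)(F)F)=[N:7]\C`

The two reactions drawn here belong to one class: read from left to right, each is a 1,3-shift of a silyl group from nitrogen to oxygen.

One swap separates the two structures: the phenyl member has a phenyl ring on Si1, the trifluoromethyl member a trifluoromethyl group on Si1. The rest of the two drawings is identical, and I note it once for both. Each reactant is an amide carrying a silyl group on its nitrogen. C3 is the carbonyl carbon: it bears a methyl group, a double bond to O8 and a single bond to N7. N7 bears a second methyl group and Si1, and Si1 bears two hydrogens plus the varied group. In the shift, Si1-O8 forms and Si1-N7 breaks. N7-C3 rises to a double bond, and C3-O8 drops to a single bond. Worth keeping straight: the varied group sits directly on Si1, the atom where one bond forms and another breaks, and its own bond to Si1 is drawn unchanged on both sides. Each product is a silyl imidate: C3 keeps its methyl group and is double-bonded to N7, which keeps its methyl group, and O8 links C3 to Si1, which still bears its two hydrogens and the varied group.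

Both members' barriers are counted from the reactant at its lowest located minimum; two barriers that lie 1.0 kcal/mol or less apart count as too close to call; every barrier below is an electronic energy at B3LYP-D3(BJ)/def2-SVP; both media use one set of geometries, optimised in the gas phase.

The phenyl member's barrier stands at 14.3 kcal/mol and the trifluoromethyl member's at 9.1 kcal/mol in the gas phase; between the two lies a gap of 5.2 kcal/mol, the trifluoromethyl member being the lower.

In a conductor-like polarizable continuum model of acetonitrile the calculation gives 13.9 kcal/mol for the phenyl member and 8.9 kcal/mol for the trifluoromethyl member: the trifluoromethyl member has the lower barrier, by 5.0 kcal/mol.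

Going from the gas phase to the conductor-like model of acetonitrile, the barrier of the phenyl member moves by -0.4 kcal/mol, that of the trifluoromethyl member by -0.2 kcal/mol; the gap, the trifluoromethyl member's barrier less the phenyl member's, goes from -5.2 kcal/mol to -5.0 kcal/mol: a move of 0.2 kcal/mol.

With 244 pairs of 171 reactions of this class counted, 0.8 kcal/mol is the median size of a barrier's move and 0.2 kcal/mol that of a gap's; eight of ten gaps move by 0.5 kcal/mol or less; of the 162 pairs whose gap is called in the gas phase, the order in the conductor-like model of acetonitrile is the same in 152, the reverse in none and too close to call in 10; this pair is among those counted.

If a further pair of this class is in question, the estimate of the gap in the conductor-like model of acetonitrile is the gap in the gas phase, to within 0.5 kcal/mol in eight cases of ten; the barriers themselves move at least twice as far: 0.8 kcal/mol in the median against 0.2 kcal/mol; these numbers leave aside how near the continuum model comes to the truth.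

With 0.2 kcal/mol, the move of this pair's gap lies within the allowance of 0.5 kcal/mol; and the order stands: the lower barrier is the trifluoromethyl member's in the gas phase and in the conductor-like model of acetonitrile.

How often such an estimate holds was counted on some computed cases of the class; for further cases it may hold less often.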